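What sits at the reacting atoms of `C=N[C:8](=C)[C:7]#[N:1]>>C=N[C:8](=C)[N+:1]#[C-:7]`? As drawn, C8 carries three groups: a methylene end joined to it by a double bond, an imine nitrogen that bears a methylene end of its own, and the cyano group, whose carbon is C7 and whose nitrogen is N1. The class of this step gathers steps that start from one molecule, drawn from two public data sets and recomputed at one level, in each of which, as here, a carbon-nitrogen bond forms and a carbon-carbon bond breaks. For the class it counts which bonds change and which of them share an atom, nothing else in the molecule; no member has more than 10 non-hydrogen atoms.

What kind of molecule is the reactant? It is an open-chain azadiene with a cyano group on C8. It has six non-hydrogen atoms, four carbons and two nitrogens, and no ring. C8 is the one branch point of the chain. C7 is held to N1 by a triple bond and to C8 by a single bond, and N1 is a terminal atom with no other neighbour. No atom of the reactant bears a formal charge.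

Which bonds change? C8-N1 forms and C8-C7 breaks. The two bonds share C8, and both of the other atoms belong to the cyano group.

What is new in the product? It is an isocyanide. C8 now bears N1, which carries a positive formal charge, and C7 has become a terminal carbon with a negative formal charge.

B3LYP-D3(BJ)/def2-SVP, gas phase, for energies, geometries and harmonic frequencies alike; in this class one molecule passes through the saddle point, and both barriers count from the minimum at the reactant end of the path. The zero-point energy is the vibrational energy left at absolute zero; the saddle point's share less the starting point's is added to the electronic barrier. The electronic barrier of this step, 56.2 kcal/mol, becomes 54.3 kcal/mol with zero-point energy: the correction amounts to -1.9 kcal/mol. Over 250 counted steps of the class: a median correction of -2.1 kcal/mol, -3.1 kcal/mol to -1.7 kcal/mol for four in five; this step's correction lies inside that range. A margin of 1.0 kcal/mol around the electronic barrier less 2.1 kcal/mol took in at least four in five of these steps: keep it for a further step. Checked on this step itself: 54.1 kcal/mol from the rule, 54.3 kcal/mol from the calculation, a distance of 0.2 kcal/mol, inside the margin.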